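Let's start at the board, with the drawn structures in front of you. Take `C[N-:8][N+:5]#[C:3]c1ccc(F)cc1`: a methyl group sits on N8, N5 stands in the middle, and C3 carries the fluorophenyl ring. Its partner in the methoxymethyl member is `COC[C:9]#[CH:1]`, where a triple bond joins C1 and C9, C1 carries a hydrogen, and C9 carries the group that varies. What happens to these two molecules? You can read it from `C[N-:8][N+:5]#[C:3]c1ccc(F)cc1.COC[C:9]#[CH:1]>>COC[c:9]1[c:3](-c2ccc(F)cc2)[n:5][n:8](C)[cH:1]1`: two bonds form, C3-C9 and N8-C1, and the same two form in every member. The product, `COCc1cn(C)nc1-c1ccc(F)cc1`, holds a new ring of five atoms.

What differs, then? Look at the group on C9, the atom that takes up the new bond to C3. In `[CH:1]#[C:9]OCC`, an oxygen atom is bonded directly to C9. In `[CH:1]#[C:9]COC`, one carbon stands between the oxygen and C9. In `[CH:1]#[C:9]C1CC1` and `[CH:1]#[C:9]c1cccs1`, C9 is bonded to a ring carbon. The cyclopropyl ring has three carbons; the 2-thienyl ring has five atoms, one of them sulfur. That gives you two groups with oxygen and two groups with a ring.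

How high is the climb for each? You need one convention now: unless the sentence names something else, read every energy as electronic energy at ωB97M-V/def2-TZVP on geometries from B3LYP-D3(BJ)/def2-SVP in the gas phase and every barrier as measured from the separated molecules. Of the two groups with oxygen, the calculation finds that the barrier in electronic energy above the separated molecules at ωB97M-V/def2-TZVP//B3LYP-D3(BJ)/def2-SVP in the gas phase for the methoxymethyl member, 6.1 kcal/mol, and that for the ethoxy member, 6.9 kcal/mol, are about the same. Of the two groups with a ring, the computed result is that the barrier in electronic energy above the separated molecules at ωB97M-V/def2-TZVP//B3LYP-D3(BJ)/def2-SVP in the gas phase for the cyclopropyl member, 8.3 kcal/mol, is higher than that for the 2-thienyl member, 5.5 kcal/mol. The series covers a range of 2.8 kcal/mol between the lowest and the highest value of the barrier in electronic energy above the separated molecules at ωB97M-V/def2-TZVP//B3LYP-D3(BJ)/def2-SVP in the gas phase in the series.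

Which other quantity changes along with these barriers? Take the reaction energy next. Across the four members, in rising order of the reaction energy in electronic energy between the separate, relaxed molecules of the two sides at ωB97M-V/def2-TZVP//B3LYP-D3(BJ)/def2-SVP in the gas phase: the ethoxy member, -117.9 kcal/mol; the methoxymethyl member, -115.8 kcal/mol; the 2-thienyl member, -113.6 kcal/mol; the cyclopropyl member, -112.5 kcal/mol.

Now we turn to the transition state, and you need a second convention: the charges are IAO charges and the bond orders are of Wiberg's kind, in the IAO basis, at B3LYP-D3(BJ)/def2-SVP. How far have the new bonds come? The transition state is early in all four members. Compare the two new bonds within a member: N8-C1 and C3-C9 are about equally far along at the transition state of the methoxymethyl member, and N8-C1 and C3-C9 are about equally far along at the transition state of the cyclopropyl member. Turn to the ethoxy member: C3-C9 and N8-C1 are about equally far along at the transition state of the ethoxy member.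

And the N8-C1 distance itself? In rising order of the length of N8-C1 at the transition state: the 2-thienyl member, 2.25 Å; the methoxymethyl member, 2.33 Å, and the cyclopropyl member, 2.35 Å, about the same; the ethoxy member, 2.48 Å. Does that distance go along with the barrier?

Among the four members, in two of the three pairs that differ in both, the lower barrier in electronic energy above the separated molecules at ωB97M-V/def2-TZVP//B3LYP-D3(BJ)/def2-SVP in the gas phase goes with the shorter N8-C1 distance at the transition state, in the other one with the longer: the two do not go one way together; in one further pair the barrier differs though that distance does not.

Now the charge on C1, the carbon that carries the hydrogen. In rising order of the charge on C1 at the transition state: the ethoxy member, -0.33 e; the cyclopropyl member, -0.22 e, and the methoxymethyl member, -0.22 e, about the same; the 2-thienyl member, -0.18 e. Does that charge go along with the barrier?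

Among the four members, in two of the three pairs that differ in both, the lower barrier in electronic energy above the separated molecules at ωB97M-V/def2-TZVP//B3LYP-D3(BJ)/def2-SVP in the gas phase goes with the less negative charge on C1 at the transition state, in the other one with the more negative: the two do not go one way together; in one further pair the barrier differs though that charge does not.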